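The labelled reaction `COC(=O)[c:8]1c(=O)o[cH:6][cH:9][cH:7]1.CS/[CH:3]=[CH:1]/C>>COC(=O)[C@@:8]12C(=O)O[C@@H:6]([CH:9]=[CH:7]1)[C@H:1](C)[C@H:3]2SC` names the bonds to be made and broken. As drawn, from left to right, this step is a Diels-Alder reaction of a 2-pyrone with an alkene. Two bonds form, C8-C3 and C6-C1, and none breaks; the remaining changes are changes of bond order among the carbons of the two reactants.

The pyrone `COC(=O)[c:8]1[cH:7][cH:9][cH:6]oc1=O` is a six-membered ring of five carbons and one oxygen, and it is a lactone: the ring oxygen is bonded to C6 on one side and to the carbonyl carbon on the other, and that carbonyl carbon is bonded to C8. The other ring atoms run C8, C7, C9, C6, with double bonds drawn between C8 and C7 and between C9 and C6. This is the diene, and C8 and C6 are its ends. C8 carries a methyl ester group beside the lactone carbonyl. C6 carries a hydrogen and the ring oxygen. C7 and C9 carry one hydrogen each.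

The alkene `C/[CH:1]=[CH:3]/SC` has one double bond, C3-C1, drawn trans. C3 carries a methylthio group and a hydrogen; C1 carries a methyl group and a hydrogen.

As drawn, C8-C3 forms at the sulfur-bearing carbon, and C6-C1 forms at the methyl-bearing carbon. In the same step, C3-C1 drops to a single bond, as do C8-C7 and C9-C6, and C7-C9 rises to a double bond.

The product `COC(=O)[C@:8]12[CH:7]=[CH:9][C@H:6](OC1=O)[C@H:1](C)[C@H:3]2SC` holds a new six-membered carbocycle, made of C8, C3, C1, C6, C9 and C7, and the intact lactone links C8 and C6 as a bridge. C8 now bears four carbons, and C6 bears the ring oxygen, a hydrogen, C9 and C1.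

Both barriers count from the separated molecules, at B3LYP-D3(BJ)/def2-SVP, with geometries and harmonic frequencies of that level, as ideal gases at 298.15 K and 1 atm each; in this class two molecules meet at the saddle point. From electronic to Gibbs free energy a barrier adds three changes: zero-point energy, thermal enthalpy, and entropy times minus the temperature. This reaction's barrier: 9.1 kcal/mol in electronic energy, 25.0 kcal/mol in free energy; the correction is +15.9 kcal/mol. The entropy term alone comes to +15.0 kcal/mol: at the saddle point two molecules move as one unit, and free motion has turned into vibration. 34 reactions of the class are counted: their median correction is +15.5 kcal/mol, and four of five run from +14.8 kcal/mol to +16.1 kcal/mol; here it lies inside that range. Adding 15.5 kcal/mol to the electronic barrier of each of these reactions gave the one in free energy to within 0.7 kcal/mol in at least four cases in five: the margin to keep. 9.1 kcal/mol plus 15.5 kcal/mol makes 24.6 kcal/mol; computed: 25.0 kcal/mol; the gap, 0.4 kcal/mol, lies inside the margin.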